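Two bonds to make in `C=C[N:3]=[N+:1]=[N-:8].C[C:9](C1CCCC1)=[CH2:2]>>C=C[N:3]1[N:1]=[N:8][CH2:2][C@:9]1(C)C1CCCC1`: N3-C9 and N8-C2. No bond breaks as drawn. C9-C2 drops to a single bond, and N3-N1 drops to a single bond. Atoms: N3, N1 and N8 are the nitrogen chain of `C=C[N:3]=[N+:1]=[N-:8]`, with the vinyl group on N3; C9 and C2 are the alkene carbons of `[CH2:2]=[C:9](C)C1CCCC1`, C9 carrying the methyl group and the cyclopentyl ring, C2 a methylene end. The new ring has five atoms: N3, N1, N8, C2, C9.

The one change: the vinyl member has the vinyl group on N3, and the cyanomethyl member has a cyanomethyl group there, as in `N#CC[N:3]=[N+:1]=[N-:8]`. The alkene partner is the same in both. The varied group sits directly on N3, an atom that receives a new bond. N8, the other nitrogen that receives one, is two bonds away from N3 along the chain. Open questions: how high is the barrier in each member, and where does each reaction end?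

Unless the sentence names something else, read every energy as electronic energy at ωB97M-V/def2-TZVP on geometries from B3LYP-D3(BJ)/def2-SVP in the gas phase and every barrier as measured from the separated molecules. Comparing the two groups on N3, from the cyanomethyl member to the vinyl member the barrier in electronic energy above the separated molecules at ωB97M-V/def2-TZVP//B3LYP-D3(BJ)/def2-SVP in the gas phase goes up by 1.7 kcal/mol, from 17.4 kcal/mol to 19.1 kcal/mol.

Now the saddle point of each member, side by side. By bond order is meant the Wiberg bond order in the IAO basis, at B3LYP-D3(BJ)/def2-SVP. Start at N3-C9, the bond on the atom carrying the varied group: how far has it come in each member? Then N8-C2, two bonds away from that atom: does the group on N3 touch it at all, and how far has it come? And how evenly do the two forming bonds change? In the calculation, the transition state is early in both members. Bond by bond, the two members are about the same in the mean share of their change in bond order that the two forming bonds have made, the share of its change in bond order that N3-C9 has made, the share of its change in bond order that N8-C2 has made and the synchronicity, all at the transition state.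

Then the products, `C=C[N:3]1[N:1]=[N:8][CH2:2][C@:9]1(C)C1CCCC1` for vinyl and `C[C@@:9]1(C2CCCC2)[CH2:2][N:8]=[N:1][N:3]1CC#N` for cyanomethyl, each with the new ring closed and the group still on N3. What separates each from its starting molecules? The reaction energy in electronic energy between the separate, relaxed molecules of the two sides at ωB97M-V/def2-TZVP//B3LYP-D3(BJ)/def2-SVP in the gas phase for the cyanomethyl member, -34.1 kcal/mol, is lower than that for the vinyl member, -32.1 kcal/mol.

For later reading, set two pairs of barriers side by side. Last comes the other pair: the barrier in electronic energy above the separated molecules at B3LYP-D3(BJ)/def2-SVP in the gas phase for the cyanomethyl member, 10.1 kcal/mol, is lower than that for the vinyl member, 12.1 kcal/mol.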